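Student: When somebody quotes a barrier for the step `N[C:5](=O)[O:1][NH:7][OH:3]>>N[C:5](=O)[OH:3].[O:1]=[NH:7]`, how does that number depend on the level named with it?

Tutor: Let us begin with the structures. In `N[C:5](=O)[O:1][NH:7][OH:3]` the carbon C5 carries an amino group and a carbonyl oxygen, and its remaining bond goes to O1. O1 is bonded to N7, which bears one hydrogen, and N7 is bonded to O3, the oxygen of a hydroxyl group. The products are `N[C:5](=O)[OH:3]` and `[O:1]=[NH:7]`. Reading from one side to the other, the hydroxyl oxygen ends up on the carbonyl carbon, so C5-O3 forms. C5-O1 breaks and N7-O3 breaks, which sets the small fragment free. Within that fragment N7-O1 rises to a double bond. Two bonds break and one forms in the same step. At the saddle point the reacting atoms C5, O1, N7 and O3 form a ring of four atoms.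

Now the questions. How high is the climb to that saddle point? How is the reaction energy placed between the two ends of the path? And what does each level give for the same step, when the saddle point and the minima on both sides are kept as they were optimised at B3LYP-D3(BJ)/def2-SVP and the remaining levels are single points on those structures?

One convention comes ahead of any energy: barriers are counted from the minimum at the reactant end of the path; unless something else is named they are given in electronic energy, in the gas phase, at B3LYP-D3(BJ)/def2-SVP.

Going through the levels by name, the barrier in electronic energy above the minimum at the reactant end of the path in the gas phase, always with the saddle point and the minima on both sides as optimised at B3LYP-D3(BJ)/def2-SVP, comes to 55.4 kcal/mol at B3LYP-D3(BJ)/def2-SVP, 56.4 kcal/mol at B3LYP/def2-SVP and 59.3 kcal/mol at ωB97M-V/def2-TZVP. For the two ends of the path, the geometry's own level yields a reaction energy in electronic energy between the minima at the two ends of the path at B3LYP-D3(BJ)/def2-SVP in the gas phase that comes to -0.9 kcal/mol. Leaving the dispersion term out of the name, one obtains a reaction energy in electronic energy between the minima at the two ends of the path at B3LYP/def2-SVP//B3LYP-D3(BJ)/def2-SVP in the gas phase that comes to -0.7 kcal/mol. The third level in the calculation has a reaction energy in electronic energy between the minima at the two ends of the path at ωB97M-V/def2-TZVP//B3LYP-D3(BJ)/def2-SVP in the gas phase that comes to -0.6 kcal/mol. As for the shift in the climb, set against B3LYP-D3(BJ)/def2-SVP, ωB97M-V/def2-TZVP//B3LYP-D3(BJ)/def2-SVP raises the barrier, counted from the minimum at the reactant end of the path, by 3.8 kcal/mol, both in electronic energy in the gas phase.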